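Two bonds have to be made in `COC(=O)[CH:8]=[N+:5]=[N-:1].CCS[CH:7]=[CH2:9]>>CCS[C@H:7]1[N:1]=[N:5][C@H:8](C(=O)OC)[CH2:9]1`: C8-C9 and N1-C7. Neither exists in the reactants. C8-N5 drops to a single bond and C9-C7 drops to a single bond, while N5-N1 is drawn double on both sides. The step drawn here, read from left to right, is a 1,3-dipolar cycloaddition of a diazo compound to an alkene. Reading the drawing: C8 carries the methyl ester group, C7 carries the sulfur with its ethyl group, C9 is the methylene end of the alkene, and N1 is the terminal nitrogen. In the product, C7, N1, N5, C8 and C9 make a ring of five atoms.

Note on geometries: the saddle point and the minima on both sides were optimised at B3LYP-D3(BJ)/def2-SVP, and every other level below is a single point on those structures. At the saddle point the reacting atoms form a ring of five atoms, and the carbonyl group on C8 is s-trans, its oxygen on the side of its bond to C8 away from the double bond C8-N5.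

Open questions: how high is the barrier at the geometry's own level, and what does each other level give for it and for the reaction energy?

Unless something else is named, barriers are counted from the separated molecules and given in electronic energy, in the gas phase, at B3LYP-D3(BJ)/def2-SVP. The climb to the saddle point comes out as a barrier of 15.3 kcal/mol at B3LYP-D3(BJ)/def2-SVP in the gas phase, in electronic energy, above the separated molecules. For the product side, the calculation finds a reaction energy of -27.3 kcal/mol at B3LYP-D3(BJ)/def2-SVP in the gas phase, in electronic energy, between the separate, relaxed molecules of the two sides.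

Now the single points, beginning with B3LYP/6-31G(d). That level has a barrier of 20.7 kcal/mol at B3LYP/6-31G(d)//B3LYP-D3(BJ)/def2-SVP in the gas phase, in electronic energy, above the separated molecules. Its product side comes with a reaction energy of -24.8 kcal/mol at B3LYP/6-31G(d)//B3LYP-D3(BJ)/def2-SVP in the gas phase, in electronic energy, between the separate, relaxed molecules of the two sides. Set against B3LYP-D3(BJ)/def2-SVP, B3LYP/6-31G(d)//B3LYP-D3(BJ)/def2-SVP raises the barrier, counted from the separated molecules, by 5.4 kcal/mol; both barriers are in electronic energy in the gas phase.

The next single point swaps both functional and basis set and has a barrier of 16.5 kcal/mol at PBE0-D3(BJ)/def2-TZVP//B3LYP-D3(BJ)/def2-SVP in the gas phase, in electronic energy, above the separated molecules. Write beside it a reaction energy of -32.0 kcal/mol at PBE0-D3(BJ)/def2-TZVP//B3LYP-D3(BJ)/def2-SVP in the gas phase, in electronic energy, between the separate, relaxed molecules of the two sides. Set against B3LYP-D3(BJ)/def2-SVP, PBE0-D3(BJ)/def2-TZVP//B3LYP-D3(BJ)/def2-SVP raises the barrier, counted from the separated molecules, by 1.2 kcal/mol; both barriers are in electronic energy in the gas phase.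

The remaining two levels keep that basis set and change the functional. With ωB97M-V/def2-TZVP the step has a barrier of 19.4 kcal/mol at ωB97M-V/def2-TZVP//B3LYP-D3(BJ)/def2-SVP in the gas phase, in electronic energy, above the separated molecules. The product side there shows a reaction energy of -32.6 kcal/mol at ωB97M-V/def2-TZVP//B3LYP-D3(BJ)/def2-SVP in the gas phase, in electronic energy, between the separate, relaxed molecules of the two sides. Set against B3LYP-D3(BJ)/def2-SVP, ωB97M-V/def2-TZVP//B3LYP-D3(BJ)/def2-SVP raises the barrier, counted from the separated molecules, by 4.1 kcal/mol; both barriers are in electronic energy in the gas phase.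

The list closes with ωB97X-D/def2-TZVP. Its single point has a barrier of 21.7 kcal/mol at ωB97X-D/def2-TZVP//B3LYP-D3(BJ)/def2-SVP in the gas phase, in electronic energy, above the separated molecules. On the product side stands a reaction energy of -29.3 kcal/mol at ωB97X-D/def2-TZVP//B3LYP-D3(BJ)/def2-SVP in the gas phase, in electronic energy, between the separate, relaxed molecules of the two sides. Set against B3LYP-D3(BJ)/def2-SVP, ωB97X-D/def2-TZVP//B3LYP-D3(BJ)/def2-SVP raises the barrier, counted from the separated molecules, by 6.4 kcal/mol; both barriers are in electronic energy in the gas phase.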